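`CC(=O)N[c:8]1cc(Nc2cc(NC3CC3)n3ncc(C#N)c3n2)cc[c:1]1[N:2]1[CH2:3][C@H:7]([N:4](C)C)[CH2:9][CH2:6][CH2:5]1`

Everything that moves sits in the saturated ring: C5, C6, C9, C7, C3 and N2, joined in that order and closed by the N2-C5 bond. Here is the whole molecule: `CC(=O)N[c:8]1cc(Nc2cc(NC3CC3)n3ncc(C#N)c3n2)cc[c:1]1[N:2]1[CH2:3][C@H:7]([N:4](C)C)[CH2:9][CH2:6][CH2:5]1`

The ring nitrogen N2 is bonded directly to C1 of a benzene ring, with no linker. Next door on that benzene ring, C8 carries an acetamide group through its nitrogen, which puts that group beside the ring junction. Further round, an amine link leads to a fused heteroaromatic core holding a nitrile and a cyclopropylamino group, and none of those atoms belong to the moving set. On the saturated ring, C7 is a stereocentre and holds a dimethylamino group through N4, with C3 lying between C7 and N2.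

The step is a piperidine ring passing out of its chair.

Source check before reading on.

Both energies and geometries stem from a neural network potential, OrbMol v2.

The drawing leaves a lot open. Where does the dimethylamino group point before the ring moves, axial or equatorial? Which shape waits at the far end of the step? How far does the ring pucker change on the way? Does N2 keep its pyramid or go planar as the ring folds? How does the benzene ring sit about C1-N2 at the top of the climb? And what does the climb cost in energy?

Now the shapes, in order. In the chair, N4 on C7 is equatorial. From the chair the ring passes to a twist-boat. The total pucker of the ring moves from 0.54 Å through 0.57 Å at the saddle point to 0.78 Å. In the chair the angle sum at N2 is about 345°, at the saddle point 347°, in the twist-boat about 340°. The tilt about C1-N2, counted from flat, measures about 80° in the transition structure.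

Worth noting where the numbers trace back to.

The potential was fitted to ωB97M-V with def2-TZVPD.

On to the energies.

Gas-phase electronic energy is meant, measured from the first minimum.

The step costs a 10.7 kcal/mol barrier.

The barrier comes from one starting conformer.

The twist-boat sits behind a barrier of 7.3 kcal/mol for the way back. Counted from the start, the final form is 3.4 kcal/mol higher.

The step stops short of the inverted chair, which was not calculated.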